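`CC(C)(C)[C:10]1=[C:3](C(F)(F)F)[O:9][C:5](=[O:4])[C:1]1=[O:8]>>CC(C)(C)[C:10]([C:3](C(F)(F)F)=[O:9])=[C:1]=[O:8].[C-:5]#[O+:4]`

`CC[C:10]1=[C:3](C(F)(F)F)[O:9][C:5](=[O:4])[C:1]1=[O:8]>>CC[C:10]([C:3](C(F)(F)F)=[O:9])=[C:1]=[O:8].[C-:5]#[O+:4]`

As drawn, from left to right, either reaction is a loss of carbon monoxide from a furan-2,3-dione to an alpha-oxoketene.

What stays the same in the tert-butyl member and the ethyl member is the ring and everything on it apart from one group. The ring has five members, four carbons and one oxygen. Going round it, O9 is bonded to C5, C5 to C1, C1 to C10, C10 to C3, and C3 back to O9. C5 carries O4 as a carbonyl oxygen and C1 carries O8 as a ketone oxygen, which puts two carbonyl carbons side by side. C10 and C3 share the ring's carbon-carbon double bond, and C3 carries a trifluoromethyl group in both members.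

Two bonds break, O9-C5 and C5-C1, and no bond forms between atoms that were apart. That cuts C5 out of the ring, and it leaves with O4 as carbon monoxide, with C5-O4 rising to a triple bond. On what remains, O9-C3 rises to a double bond, C1-C10 rises to a double bond, and C10-C3 drops to a single bond. The other product is an open chain with a ketene end, where C10 is double-bonded to C1 and C1 to O8. C10 also bears C3, now a ketone carbon with O9 as its oxygen and the trifluoromethyl group in place.

The one group that is changed sits on C10: tert-butyl in the tert-butyl member, ethyl in the ethyl member. C10 neither gains nor loses a bond partner as drawn. It stands next to C1, which loses its bond to C5.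

Electronic energy and the gas phase hold for every barrier here; each structure is the one optimised at B3LYP-D3(BJ)/def2-SVP, whatever the level of its energy; two barriers that lie 1.0 kcal/mol or less apart count as too close to call; both members' barriers are counted from the reactant at its lowest located minimum.

The tert-butyl member comes to a barrier of 34.4 kcal/mol at B3LYP-D3(BJ)/def2-SVP, the ethyl member to one of 28.4 kcal/mol; the ethyl member's is the lower by 6.0 kcal/mol.

At ωB97M-V/def2-TZVP one finds a barrier of 33.5 kcal/mol for the tert-butyl member and of 28.5 kcal/mol for the ethyl member: the ethyl member has the lower one, by 5.0 kcal/mol.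

Between B3LYP-D3(BJ)/def2-SVP and ωB97M-V/def2-TZVP the two barriers move by -0.9 kcal/mol (the tert-butyl member) and +0.1 kcal/mol (the ethyl member); the gap between the two, counted as the ethyl member's barrier less the tert-butyl member's, changes from -6.0 kcal/mol to -5.0 kcal/mol, by 1.0 kcal/mol.

Among 345 counted pairs that 238 reactions of the class form, the median size of a barrier's move is 0.7 kcal/mol, that of a gap's move 0.5 kcal/mol; 1.9 kcal/mol or less holds for eight of ten gaps; where the gap is called at B3LYP-D3(BJ)/def2-SVP, in 196 pairs, the order holds at ωB97M-V/def2-TZVP in 171, turns in 2 and is too close to call in 23; this pair is one of those counted.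

If a further pair of this class is in question, the estimate of the gap at ωB97M-V/def2-TZVP is the gap at B3LYP-D3(BJ)/def2-SVP, to within 1.9 kcal/mol in eight cases of ten; against a gap's 0.5 kcal/mol, a barrier's own median move is 0.7 kcal/mol: more, but not twice as much; how true either level is lies outside these numbers.

The gap of this pair moves by 1.0 kcal/mol, which lies within the 1.9 kcal/mol of eight in ten; and the order stands: the lower barrier is the ethyl member's at B3LYP-D3(BJ)/def2-SVP and at ωB97M-V/def2-TZVP.

How often such an estimate holds was counted on some computed cases of the class; for further cases it may hold less often.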